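`Clc1cccc([N:7]=[N+:4]=[N-:6])c1.FC(F)(F)OC[C:2]#[CH:3]`

Same in both reactions: the alkyne `FC(F)(F)OC[C:2]#[CH:3]`, with C2 as the internal carbon, carrying the methylene and its trifluoromethoxy group, and C3 as the terminal carbon, carrying the hydrogen. Also the same is the azide chain N7, N4, N6: N7 holds the substituent, N4 is the central nitrogen with the formal plus charge, and N6 is the terminal nitrogen with the formal minus charge. The reaction as drawn for the aryl case is `Clc1cccc([N:7]=[N+:4]=[N-:6])c1.FC(F)(F)OC[C:2]#[CH:3]>>FC(F)(F)OC[c:2]1[n:7](-c2cccc(Cl)c2)[n:4][n:6][cH:3]1`. Two bonds form, N7-C2 and N6-C3. N4 stays between N7 and N6, and C2-C3 ends up inside the new ring. That ring has five members, three nitrogens and two carbons. Both products have the same connectivity, with the substituted nitrogen bonded to the carbon that holds the ether side chain.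

The one change is the group on N7. It is a 3-chlorophenyl group in `[N-:6]=[N+:4]=[N:7]c1cccc(Cl)c1` and a methoxymethyl group in `COC[N:7]=[N+:4]=[N-:6]`, which gives `COC[n:7]1[n:4][n:6][cH:3][c:2]1COC(F)(F)F`. The atom bonded to N7 is a ring carbon in the first and a methylene carbon in the second. N7 is itself one of the atoms that gains a bond, and the change sits directly on it, with N6 at the other end of the azide chain.

Open points for later: What does this swap do to the barrier? What happens to the bond at N7, and what happens to the bond at N6? How evenly do the two new bonds form in each member? Where does each reaction end?

Convention for everything below: energies are given in electronic energy at ωB97M-V/def2-TZVP//B3LYP-D3(BJ)/def2-SVP in the gas phase and a barrier is counted from the separated molecules, unless something else is named. On the barrier itself, from the methoxymethyl member to the 3-chlorophenyl member the barrier in electronic energy above the separated molecules at ωB97M-V/def2-TZVP//B3LYP-D3(BJ)/def2-SVP in the gas phase goes up by 1.4 kcal/mol, from 16.7 kcal/mol to 18.1 kcal/mol.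

Now the two transition states, starting at N7, where the group sits. In the optimised structures, N7-C2 at the transition state of the methoxymethyl member, 2.20 Å, is shorter than that bond at the transition state of the 3-chlorophenyl member, 2.27 Å. Then the bond at the terminal nitrogen: N6-C3 at the transition state of the 3-chlorophenyl member, 2.06 Å, is shorter than that bond at the transition state of the methoxymethyl member, 2.13 Å.

Next, each member on its own. For the methoxymethyl case, N6-C3 at the transition state of the methoxymethyl member, 2.13 Å, is shorter than N7-C2, 2.20 Å. For the aryl case, N7-C2 at the transition state of the 3-chlorophenyl member, 2.27 Å, is longer than N6-C3, 2.06 Å.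

Lengths alone leave the progress of each bond open, and for that I need bond orders: bond orders are Wiberg bond orders in the IAO basis, at B3LYP-D3(BJ)/def2-SVP. Checking the methoxymethyl case, N6-C3 and N7-C2 are about equally far along at the transition state of the methoxymethyl member. Across the pair, the two members are about the same in the share of its change in bond order that N7-C2 has made and the share of its change in bond order that N6-C3 has made, all at the transition state. For the position along the path, the transition state is early in both members.

Where does each reaction end? In the calculation, the reaction energy in electronic energy between the separate, relaxed molecules of the two sides at ωB97M-V/def2-TZVP//B3LYP-D3(BJ)/def2-SVP in the gas phase for the 3-chlorophenyl member, -73.4 kcal/mol, is higher than that for the methoxymethyl member, -77.4 kcal/mol.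

For comparison, at the level of the geometries, the barrier in electronic energy above the separated molecules at B3LYP-D3(BJ)/def2-SVP in the gas phase for the methoxymethyl member, 9.5 kcal/mol, is lower than that for the 3-chlorophenyl member, 11.5 kcal/mol.

Does the barrier go with the N6-C3 distance at the transition state?

In this pair the lower barrier in electronic energy above the separated molecules at ωB97M-V/def2-TZVP//B3LYP-D3(BJ)/def2-SVP in the gas phase goes with the longer N6-C3 distance at the transition state.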